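Which groups sit on the reacting atoms of `C[N:4]=[C:7]=Nc1ccc(C#N)cc1.C[C:6](=[O:1])[OH:9]>>C[NH:4]/[C:7](=N/c1ccc(C#N)cc1)[O:1][C:6](C)=[O:9]`? N4 carries a methyl group and a double bond to C7, the central carbon of `C[N:4]=[C:7]=Nc1ccc(C#N)cc1`. C7 has its second double bond to the other nitrogen, and that nitrogen bears a benzene ring with a cyano group para to it. In `C[C:6](=[O:1])[OH:9]`, C6 carries a methyl group, the carbonyl oxygen O1 and the hydroxyl oxygen O9, and H9 sits on O9.

The step drawn here, read from left to right, is an addition of a carboxylic acid to a carbodiimide over a ring of six, giving the O-acylisourea.

What stands on the product side? A single molecule, `C[NH:4]/[C:7](=N/c1ccc(C#N)cc1)[O:1][C:6](C)=[O:9]`, holds every atom of both reactants. N4 bears its methyl group, the former H9 and C7. C7 is bonded to N4, to O1 and to the nitrogen with the benzene ring. O1 bridges C7 and C6, and C6 bears its methyl group and O9, which has no hydrogen on this side.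

Which bonds are new, and which are gone? Two bonds form: N4-H9 and C7-O1. One bond breaks: O9-H9. H9 passes from O9 to N4.

What becomes of the bonds between atoms that were already neighbours? C6-O9 rises to a double bond. N4-C7 drops to a single bond, and O1-C6 drops to a single bond. The two oxygens of the acid exchange roles: O9, the hydroxyl oxygen on the left, is the carbonyl oxygen on the right, and O1 is the link to C7. The ring of the step runs through N4, C7, O1, C6, O9 and H9, and back to N4.

Each reaction energy is taken between the separate, relaxed molecules of the two sides; all energies are electronic energies in the gas phase; the geometries come from B3LYP-D3(BJ)/def2-SVP and stay the same at both levels.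

The reaction energy of this step is -22.4 kcal/mol at B3LYP-D3(BJ)/def2-SVP, -20.3 kcal/mol at ωB97M-V/def2-TZVP; that is a shift of +2.1 kcal/mol.

In this class, with 71 steps counted, the shift has its median at +2.2 kcal/mol; +1.9 kcal/mol to +3.1 kcal/mol holds eight of ten; this step is among those counted and lies inside that span.

As to a further step of the class, its reaction energy at B3LYP-D3(BJ)/def2-SVP plus 2.2 kcal/mol stands for the one at ωB97M-V/def2-TZVP, usually to within 0.9 kcal/mol (how far that span reaches from its median); what the margin covers is the shift's spread among the counted steps, not the error of either level.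

Worked on this step, -22.4 kcal/mol plus 2.2 kcal/mol makes -20.2 kcal/mol; the calculation at ωB97M-V/def2-TZVP has -20.3 kcal/mol, 0.1 kcal/mol away, inside the margin; taken over unchanged, the value at B3LYP-D3(BJ)/def2-SVP would lie 2.1 kcal/mol from the one at ωB97M-V/def2-TZVP.

How often such an estimate holds was counted on some computed cases of the class; for further cases it may hold less often.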